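Of the bond that must break and the bond that must form in this step, which has come further at the transition state? Start from the structures: `C[N+:8](C)([O-:1])[CH2:7][C:4]#[C:6]c1cccc([N+](=O)[O-])c1>>C[N:8](C)[O:1][C:6](c1cccc([N+](=O)[O-])c1)=[C:4]=[CH2:7]`. The step drawn here, read from left to right, is a [2,3] shift of propargylamine N-oxides to O-allenyl hydroxylamines.

On the left, N8 carries two methyl groups, the formally negative O1 and the methylene carbon C7, and it bears the formal positive charge. C7 is joined to C4, and C4 is triple-bonded to C6, which carries the nitrophenyl ring. On the right, O1 stands on C6, and N8 keeps O1 and both methyl groups. So C6-O1 forms and C7-N8 breaks in the same step, while C4-C7 rises to a double bond and C4-C6 drops from a triple to a double bond.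

What has to be known now is the saddle point itself. Is it a genuine saddle point for this motion? The optimised structure has a single imaginary frequency of 124i cm-1. Which bond does that mode stretch? Of the stretching of the two forming and breaking bonds in the imaginary mode, C6-O1 makes up 82%. The transition state has 2.15 Å for C6-O1 and 2.01 Å for C7-N8 at the transition state. A length needs its end point beside it, and the ends of the path supply C7-N8 measuring 1.54 Å at the reactant end of the path and C6-O1 measuring 1.38 Å at the product end of the path.

By bond order is meant the Wiberg bond order in the IAO basis, by charge the IAO charge, at B3LYP-D3(BJ)/def2-SVP. How far has each bond travelled? C6-O1 has made 26% of its change in bond order at the transition state, and C7-N8 has made 49% of its change in bond order. The opening question can now be settled: at the transition state, C7-N8 is further along than C6-O1. Where between the two ends does the structure lie? The transition state is early, and on average the two forming and breaking bonds stand at 37% of their change in bond order at the transition state. Has the negative charge on oxygen shifted by then? The calculation places a charge of -0.70 e on O1 at the reactant end of the path and a charge of -0.49 e on O1 at the transition state.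

How high is the climb, and where does the step end? Energies are given in electronic energy at ωB97M-V/def2-TZVP//B3LYP-D3(BJ)/def2-SVP in the gas phase and a barrier is counted from the minimum at the reactant end of the path, unless something else is named. The climb comes out as a barrier of 19.2 kcal/mol at ωB97M-V/def2-TZVP//B3LYP-D3(BJ)/def2-SVP in the gas phase, in electronic energy, above the minimum at the reactant end of the path. The path closes with a -16.4 kcal/mol reaction energy at ωB97M-V/def2-TZVP//B3LYP-D3(BJ)/def2-SVP in the gas phase, in electronic energy, between the minima at the two ends of the path.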